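The structures of `CC(=O)[C:6]#[N+:8][O-:2].C[C:9]#[C:4]Br>>CC(=O)[c:6]1[n:8][o:2][c:4](Br)[c:9]1C` carry an acetyl group on C6, a methyl group on C9 and a bromine atom on C4. The step drawn here, read from left to right, is a 1,3-dipolar cycloaddition of a nitrile oxide to an alkyne. In the nitrile oxide, the carbonyl carbon of the acetyl group is bonded directly to C6, and the methyl group of that acetyl unit lies one atom further out. C6 is joined to N8 by a triple bond. N8 carries a formal positive charge, and O2, singly bonded to N8, carries a formal negative charge. These three atoms form an open chain, with C6 and O2 at its ends and N8 in the middle. The alkyne is also an open chain. Its triple bond C9-C4 has two different ends: C9 bears the methyl group and C4 bears the bromine atom. Neither alkyne carbon bears a hydrogen atom.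

Two bonds form between the molecules. C6-C9 forms between the acetyl-bearing carbon and the methyl-bearing carbon, and O2-C4 forms between the oxygen and the bromine-bearing carbon. N8 gains no new partner. With the product written in localised bonds, C6-N8 drops from a triple to a double bond, and C9-C4 drops from a triple to a double bond. Every atom of both reactants appears in the product `CC(=O)[c:6]1[n:8][o:2][c:4](Br)[c:9]1C`. Its new ring has five members, O2, N8, C6, C9 and C4, and the formal charges are gone. In this ring, C6 bears the acetyl group, C9 the methyl group and C4 the bromine atom.

Counted from the separated molecules: electronic energies, gas phase, geometries from B3LYP-D3(BJ)/def2-SVP throughout. Between B3LYP/def2-SVP and B3LYP-D3(BJ)/def2-SVP this step's barrier moves by -6.4 kcal/mol: from 17.7 kcal/mol to 11.3 kcal/mol. Among the 107 steps of its class computed alike the median move is -6.7 kcal/mol; between -8.5 kcal/mol and -5.2 kcal/mol lie eight of ten: this step lies inside that span. For a next step of this class computed alike: add the class's median to the barrier at B3LYP/def2-SVP and allow for 1.8 kcal/mol: so near the sum came to the barrier at B3LYP-D3(BJ)/def2-SVP in eight of ten or more of these steps. For this step the sum is 11.0 kcal/mol and the barrier at B3LYP-D3(BJ)/def2-SVP 11.3 kcal/mol: 0.3 kcal/mol apart, within the allowance.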